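In `[CH2:8]=[CH:12][CH2:10][O:9][c:6]1[cH:13][cH:5][c:4](COC)[cH:7][cH:1]1` the ring carbon C6 carries the oxygen O9, and O9 carries an allyl group: the methylene carbon C10, then the central carbon C12, then the terminal methylene carbon C8. Bonded to C6 in the ring is C1, which bears one hydrogen and no substituent. C1 is bonded in turn to C7, and C7 to C4. C4 stands para to C6 and bears the methoxymethyl group. The group at the far end of the ring is thus separated from the oxygen by the whole width of the ring.

Which bonds have to change? The two sides of the reaction can be compared directly: `COC[c:4]1cc[c:6]([O:9][CH2:10][CH:12]=[CH2:8])[cH:1][cH:7]1>>COC[C:4]1=[CH:7][C@@H:1]([CH2:8][CH:12]=[CH2:10])[C:6](=[O:9])C=C1`. C1-C8 forms and O9-C10 breaks. C6-O9 rises to a double bond, and so does C10-C12. C12-C8 drops to a single bond, and so does C1-C6. In the ring, C1-C7 drops to a single bond and C7-C4 rises to a double bond. The drawn product has a ketone at C6, and C1 bears a hydrogen and the relocated allyl group.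

Both paths make and break these same bonds, and on each the six atoms C1, C6, O9, C10, C12 and C8 form the ring of the transition state. The fork lies in the shape of that ring, and the two paths go by the names chair and boat. The chair path leads to `[CH2:10]=[CH:12][CH2:8][C@H:1]1[CH:7]=[C:4](COC)[CH:5]=[CH:13][C:6]1=[O:9]` and the boat path to `[CH2:10]=[CH:12][CH2:8][C@@H:1]1[CH:7]=[C:4](COC)C=C[C:6]1=[O:9]`. These two drawings differ only in the configuration at C1: they are mirror images, and since the reactant is achiral, each path gives both enantiomers.

From the structures alone, the forecaster reasoned that the chair array would keep the six atoms staggered and relaxed. The boat was expected to force the two three-atom units to eclipse, and the forecaster assumed repulsion between their central atoms. The forecaster thought that the planar aryl half would partly equalize the two shapes. The methoxymethyl group at the para position should influence both paths equally. The forecaster expected that the chair transition state would lie lower, and it guessed a figure for the gap.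

Barriers are counted from the reactant at its lowest located minimum; unless something else is named they are given in electronic energy, in the gas phase, at ωB97M-V/def2-TZVP//B3LYP-D3(BJ)/def2-SVP. As to the order of the two barriers, the blind forecast that the chair path would have the lower barrier holds: the barrier in electronic energy above the reactant at its lowest located minimum at ωB97M-V/def2-TZVP//B3LYP-D3(BJ)/def2-SVP in the gas phase on the boat path, 44.8 kcal/mol, is higher than that on the chair path, 39.9 kcal/mol. For the size of the separation, the blind forecast of 4.0 kcal/mol for the gap by which the chair path would lie below the other, both barriers taken in electronic energy above the reactant at its lowest located minimum at ωB97M-V/def2-TZVP//B3LYP-D3(BJ)/def2-SVP in the gas phase, came out 0.9 kcal/mol too small, which counts as a hit.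

In the calculation, the barrier in electronic energy above the reactant at its lowest located minimum at ωB97M-V/def2-TZVP//B3LYP-D3(BJ)/def2-SVP in the gas phase of the boat path lies 4.9 kcal/mol above that of the chair path, and the chair path is favoured over the boat path, of the paths computed.

Do the two products differ in energy? The reaction energy in electronic energy between the separate, relaxed molecules of the two sides at ωB97M-V/def2-TZVP//B3LYP-D3(BJ)/def2-SVP in the gas phase on the chair path, 8.1 kcal/mol, and that on the boat path, 8.1 kcal/mol, are about the same.

How far has each path come at its transition state? Charges are IAO charges and bond orders are Wiberg bond orders in the IAO basis, at B3LYP-D3(BJ)/def2-SVP. The transition state is central in both paths. The bond being lost and the bond being made can then be compared within each path. O9-C10 is further along than C1-C8 at the chair transition state, and at the boat transition state, O9-C10 is further along than C1-C8. Across the two paths, the two paths are about the same in the share of its change in bond order that C1-C8 has made, the share of its change in bond order that O9-C10 has made, the charge on C1, the charge on O9, the charge on C10 and the charge on C8, all at the transition state.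

Last comes the pair of barriers from the geometry's own level: the barrier in electronic energy above the reactant at its lowest located minimum at B3LYP-D3(BJ)/def2-SVP in the gas phase on the chair path, 34.2 kcal/mol, is lower than that on the boat path, 37.9 kcal/mol.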